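Look at what is drawn: `Clc1ccc([C@@H:4]2[CH:9]=[CH:8][O:6]2)cc1>>Clc1ccc(/[CH:4]=[CH:9]/[CH:8]=[O:6])cc1`. C4 carries the chlorophenyl group and one hydrogen, and it is bonded to O6 and to C9. C8 and C9 each carry one hydrogen, and O6 bridges C8 and C4. The molecule on the left holds a ring of four atoms, and the product on the right is an open chain ending in an aldehyde group. So the chlorophenyl group sits directly on a reacting atom.

The step drawn here, read from left to right, is a four-electron ring opening of a 2H-oxete.

What has to change? O6-C4 breaks. C8-C9 drops to a single bond. C9-C4 rises to a double bond, and O6-C8 rises to a double bond as well. Now you have three questions to ask. How far does O6-C4 stretch on the way to the transition state? Where do the other three bonds stand there? And what happens to the charges on the two atoms that part?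

Start with the distance. The calculation begins from an O6-C4 distance of 1.48 Å at the reactant end of the path and arrives at an O6-C4 distance of 1.97 Å at the transition state.

To say how far each bond has come, you need a measure: the charges are IAO charges and the bond orders are of Wiberg's kind, in the IAO basis, at B3LYP-D3(BJ)/def2-SVP. The breaking bond shows O6-C4 with a bond order of 0.50 at the transition state, and O6-C4 stands at 48% of its change in bond order. For the three bonds that change order, the optimised structure has O6-C8 with a bond order of 1.35, C9-C4 with a bond order of 1.17 and C8-C9 with a bond order of 1.56. This is a central transition state. Along the way, the path runs in one stage.

And the two atoms that part? For the oxygen, the calculation places O6 with a charge of -0.37 e at the reactant end of the path and O6 with a charge of -0.43 e at the transition state. For the carbon, it places C4 with a charge of 0.11 e at the reactant end of the path and C4 with a charge of 0.08 e at the transition state.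

How high is the climb, then? Before you read any energy, note that what follows is electronic energy at ωB97M-V/def2-TZVP on geometries from B3LYP-D3(BJ)/def2-SVP in the gas phase wherever nothing else is named, with each barrier counted from the minimum at the reactant end of the path. This step has a barrier of 20.8 kcal/mol in electronic energy above the minimum at the reactant end of the path at ωB97M-V/def2-TZVP//B3LYP-D3(BJ)/def2-SVP in the gas phase. And where does it end? The step closes with a -26.8 kcal/mol reaction energy in electronic energy between the minima at the two ends of the path at ωB97M-V/def2-TZVP//B3LYP-D3(BJ)/def2-SVP in the gas phase.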